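In `O=[C:7]=[C:6](Cl)Cl.Br[C:1]#[CH:3]>>O=[C:7]1[C:6](Cl)(Cl)[CH:3]=[C:1]1Br`, the reacting atoms carry different groups: C6 bears two chlorine atoms and is double-bonded to C7, C7 bears the oxygen atom of a carbon-oxygen double bond, C1 bears a bromine atom, and C3 bears a hydrogen atom. As drawn, from left to right, this step is a [2+2] cycloaddition of a ketene with an alkyne to a cyclobutenone. Partner A is `O=[C:7]=[C:6](Cl)Cl`, which bears C6 and C7, and partner B is `[CH:3]#[C:1]Br`, which bears C1 and C3. The product contains a four-membered ring of carbon atoms, with the oxygen atom outside the ring. Two bonds form, C6-C3 and C7-C1. C6-C7 drops to a single bond, and the triple bond C1-C3 becomes the double bond of the ring. Each end of the triple bond of partner B meets a different carbon of partner A: C3, with its hydrogen atom, goes to C6, which bears the two chlorine atoms, and C1, with its bromine atom, goes to C7. The charges are IAO charges and the bond orders are of Wiberg's kind, in the IAO basis, at B3LYP-D3(BJ)/def2-SVP. Do the two new bonds grow at the same pace? Where between reactants and product does the saddle point lie? Which partner gives electrons?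

The saddle point has a single imaginary frequency of 420i cm-1 and 2.85 Å for C6-C3 and 1.85 Å for C7-C1 at the transition state. On the product side of the path, the same two bonds reach a C6-C3 distance of 1.51 Å at the product end of the path and a C7-C1 distance of 1.50 Å. Which bond moves in the imaginary mode? Of the stretching of the two forming bonds in the imaginary mode, C7-C1 makes up 100%. C7-C1 is further along than C6-C3 at the transition state. The optimised structure has a C7-C1 bond order of 0.44 at the transition state and a C6-C3 bond order of 0.12. Put as progress, C7-C1 stands at 44% of its change in bond order, while C6-C3 stands at 11% of its change in bond order. The two forming bonds have made 28% of their change in bond order on average, and the saddle point is early. For the pair of bonds, the calculation reports a synchronicity of 0.41 at the transition state. As for the electrons, partner B has given up 0.19 e of charge at the transition state, and partner A has taken up 0.19 e of charge at the transition state.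

How high is the climb to this point? Unless something else is named, an energy here is an electronic energy with zero-point energy at M06-2X/def2-TZVP on geometries from B3LYP-D3(BJ)/def2-SVP in the gas phase and a barrier is counted from the separated molecules. The calculation gives a barrier of 22.0 kcal/mol above the separated molecules, in electronic energy with zero-point energy at M06-2X/def2-TZVP//B3LYP-D3(BJ)/def2-SVP in the gas phase. What does it cost to bend each partner into shape? The 22.4 kcal/mol of electronic energy to distort partner A, the 5.9 kcal/mol of electronic energy to distort partner B and the electronic interaction energy of -12.5 kcal/mol between them add up to the barrier of 15.8 kcal/mol in electronic energy above the separated molecules at B3LYP-D3(BJ)/def2-SVP in the gas phase. Where does the step end? It ends with a reaction energy that comes to -52.2 kcal/mol between the separate, relaxed molecules of the two sides, in electronic energy with zero-point energy at M06-2X/def2-TZVP//B3LYP-D3(BJ)/def2-SVP in the gas phase.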